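The two reactants, `[CH2:5]=[C:1](C)[CH2:8]/[CH:3]=[CH:7]/N` and `[CH2:5]=[C:1](C)[CH2:8]/[CH:3]=[CH:7]/C`, are drawn alike up to C7. Each has a methylene end, C5, double-bonded to C1; C1 bears a methyl group and is joined through C8 to C3, and C3 is double-bonded to C7. C7 carries H7 and the one group that varies: amino in one member, methyl in the other. The varied group thus stands directly on an atom that loses a bond. H7-C7 breaks, C5-H7 forms and C8-C3 breaks, the double bond shifts from C5-C1 to C1-C8, and C7 ends as an alkyne carbon.

The methyl group was expected to serve as the reference case. The forecaster reasoned that C7 would take on some electron deficiency as the triple bond develops. The forecaster argued that a nitrogen lone pair beside C7 would relieve that deficiency at the transition state. The forecaster thought that the amino group would also ease the rupture of C8-C3. The forecaster judged that conjugation in the amino reactant would pay back only part of this gain. The forecaster expected the amino member to have the lower barrier, and it guessed a size for the gap as well.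

Throughout, barriers are counted from the minimum at the reactant end of the path; unless something else is named they are given in electronic energy, in the gas phase, at ωB97M-V/def2-TZVP//B3LYP-D3(BJ)/def2-SVP. The blind forecast that the amino member would have the lower barrier does not hold: the barrier in electronic energy above the minimum at the reactant end of the path at ωB97M-V/def2-TZVP//B3LYP-D3(BJ)/def2-SVP in the gas phase for the methyl member, 71.6 kcal/mol, is lower than that for the amino member, 74.5 kcal/mol. Taken from one member to the other, the barrier in electronic energy above the minimum at the reactant end of the path at ωB97M-V/def2-TZVP//B3LYP-D3(BJ)/def2-SVP in the gas phase of the amino member lies 2.9 kcal/mol above that of the methyl member. The blind forecast of 3.0 kcal/mol for the gap by which the amino member would lie below the other, both barriers taken in electronic energy above the minimum at the reactant end of the path at ωB97M-V/def2-TZVP//B3LYP-D3(BJ)/def2-SVP in the gas phase, came out 5.9 kcal/mol too large.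

The next question concerns each member's transition state, where C1, C5, H7, C7, C3 and C8 form a ring of six atoms. The bond on the substituted carbon is H7-C7, and its partner in the hydrogen transfer is C5-H7. Bond orders are Wiberg bond orders in the IAO basis, at B3LYP-D3(BJ)/def2-SVP. At the transition state of the amino member, H7-C7 and C5-H7 are about equally far along. At the transition state of the methyl member, H7-C7 and C5-H7 are about equally far along.

C3 is the neighbour of C7, and C8-C3 is the bond that breaks at that neighbour. For C8-C3 and the two bonds at H7, the two members are about the same in the mean share of their change in bond order that the three forming and breaking bonds have made, the share of its change in bond order that C5-H7 has made, the share of its change in bond order that H7-C7 has made, the share of its change in bond order that C8-C3 has made and the synchronicity, all at the transition state. On the position of the saddle point along the path, the transition state is late in both members.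

The step ends in `C=C(C)C` for both members, beside `C#CN` for the amino member and `C#CC` for the methyl member. The reaction energy in electronic energy between the minima at the two ends of the path at ωB97M-V/def2-TZVP//B3LYP-D3(BJ)/def2-SVP in the gas phase for the amino member, 37.5 kcal/mol, is higher than that for the methyl member, 32.4 kcal/mol.

A second pair of barriers lets the reader see how far the effect hangs on the level. The amino member shows a barrier of 69.9 kcal/mol in electronic energy above the minimum at the reactant end of the path at B3LYP-D3(BJ)/def2-SVP in the gas phase for the amino member. The methyl member shows a barrier of 67.4 kcal/mol in electronic energy above the minimum at the reactant end of the path at B3LYP-D3(BJ)/def2-SVP in the gas phase for the methyl member.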